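`COC[C@H:4](C)[C:7](=O)[N:5]=[N+:3]=[N-:8]>>COC[C@H:4](C)[N:5]=[C:7]=O.[N:3]#[N:8]`

`COC(=O)O[C@@H:4](C)[C:7](=O)[N:5]=[N+:3]=[N-:8]>>COC(=O)O[C@@H:4](C)[N:5]=[C:7]=O.[N:3]#[N:8]`

As drawn, from left to right, either reaction is a Curtius rearrangement.

One group separates the two structures: C4 carries a methoxymethyl group in the methoxymethyl member and a methoxycarbonyloxy group in the methoxycarbonyloxy member. Nothing else differs in the connectivity. Each starting molecule is an acyl azide: C4 also holds a hydrogen and a methyl group and is joined to the carbonyl carbon C7, and C7 bears the azide chain N5, N3, N8. In the methoxymethyl member the group reaches C4 through a methylene carbon with an ether oxygen beyond it. In the methoxycarbonyloxy member it reaches C4 through an oxygen, and that oxygen leads on to a carbonate carbon with a methoxy group. In both reactions C4-N5 forms, while C4-C7 and N5-N3 break. C7-N5 rises to a double bond, and N3-N8 to a triple bond. The changed group stands directly on C4, the atom where one bond forms and another breaks. Each reaction gives two products: an isocyanate, in which C4 is held by N5 and the chain runs on through C7 to the carbonyl oxygen, and dinitrogen, made of N3 and N8.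

The numbers compared are electronic energies in the gas phase; gaps of 1.0 kcal/mol or less are left uncalled; either member's barrier starts from the reactant at its lowest located minimum; the energies at both levels rest on the geometries optimised at B3LYP-D3(BJ)/def2-SVP.

For the methoxymethyl member the barrier at B3LYP-D3(BJ)/def2-SVP is 35.7 kcal/mol, for the methoxycarbonyloxy member it is 37.5 kcal/mol, a gap of 1.8 kcal/mol with the methoxymethyl member as the lower.

At B3LYP-D3(BJ)/def2-TZVP, the methoxymethyl member has a barrier of 30.1 kcal/mol and the methoxycarbonyloxy member one of 31.6 kcal/mol: the methoxymethyl member has the lower barrier, by 1.5 kcal/mol.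

Going from B3LYP-D3(BJ)/def2-SVP to B3LYP-D3(BJ)/def2-TZVP, the barrier of the methoxymethyl member moves by -5.6 kcal/mol, that of the methoxycarbonyloxy member by -5.9 kcal/mol; the gap between the two, counted as the methoxycarbonyloxy member's barrier less the methoxymethyl member's, changes from +1.8 kcal/mol to +1.5 kcal/mol, by 0.3 kcal/mol.

With 297 pairs of 203 reactions of this class counted, the median size of a barrier's move is 5.7 kcal/mol, that of a gap's move 0.2 kcal/mol; 0.6 kcal/mol or less is the move of eight gaps in ten; 146 of the pairs have a gap that is called at B3LYP-D3(BJ)/def2-SVP: at B3LYP-D3(BJ)/def2-TZVP the order is kept in 129 of these, turned round in none and too close to call in 17; this pair is one of those counted.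

Should a further pair of this class come up, the gap at B3LYP-D3(BJ)/def2-TZVP is estimated as the gap at B3LYP-D3(BJ)/def2-SVP, plus or minus 0.6 kcal/mol in eight cases of ten; against a gap's 0.2 kcal/mol, a barrier's own median move is 5.7 kcal/mol: twice as much or more; the 0.6 kcal/mol comes from the spread of the gaps' moves and says nothing of the error of either level.

For this pair the gap's move is 0.3 kcal/mol: within the 0.6 kcal/mol that covers eight cases of ten; the order of the two holds, with the methoxymethyl member the lower at B3LYP-D3(BJ)/def2-SVP as at B3LYP-D3(BJ)/def2-TZVP.

How often such an estimate holds was counted on some computed cases of the class; for further cases it may hold less often.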